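`COc1ccc([N+:9]([BH3-:8])=[CH2:5])cc1>>COc1ccc([N:9]([BH2:8])[CH3:5])cc1`

`Clc1ccc([N+:9]([BH3-:8])=[CH2:5])cc1>>Clc1ccc([N:9]([BH2:8])[CH3:5])cc1`

The two reactions shown share their class: either one, taken from left to right as drawn, is a hydride shift from boron to carbon in the Lewis adduct of a borane and an imine.

In both reactions the reacting atoms are the same four: H8, C5, B8 and N9, in the 4-methoxyphenyl member and in the 4-chlorophenyl member alike. The left-hand side of each is one molecule: an aryl nitrogen, N9, holds the boron B8 by a single bond and the methylene carbon C5 by a double bond. N9 bears a formal plus charge and B8 a formal minus charge, and B8 carries three hydrogens, H8 among them. The right-hand side of each is one neutral molecule, with no formal charges: C5 is now a methyl carbon on N9, and B8 carries two hydrogens. H8-C5 forms, B8-H8 breaks, and C5-N9 drops to a single bond. The one group that is changed is the ring substituent: a methoxy group in the 4-methoxyphenyl member, a chlorine atom in the 4-chlorophenyl member. On both sides it stands para to N9, on the ring carbon opposite the one bonded to N9. It sits on no atom whose bonds change and next to none; the benzene ring lies between it and N9.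

Reaction energies are ranked with their signs, the more negative being the lower, and not ranked at 1.0 kcal/mol or less apart; one definition serves both members: right-hand side less left-hand side, taken between the reactant and the product, each at its lowest located minimum; reactants and products keep the structures optimised at B3LYP-D3(BJ)/def2-SVP, at whichever level their energy is computed; the four reaction energies are electronic energies, computed for the gas phase.

The 4-methoxyphenyl member's reaction energy at B3LYP-D3(BJ)/def2-SVP amounts to -30.4 kcal/mol, the 4-chlorophenyl member's to -32.2 kcal/mol; the difference comes to 1.8 kcal/mol, and the lower value belongs to the 4-chlorophenyl member.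

At ωB97M-V/def2-TZVP, -31.0 kcal/mol is computed as the reaction energy of the 4-methoxyphenyl member, -32.6 kcal/mol as that of the 4-chlorophenyl member; the difference comes to 1.6 kcal/mol, and the lower value belongs to the 4-chlorophenyl member.

The difference, the 4-chlorophenyl member's reaction energy less the 4-methoxyphenyl member's, is what a formal exchange would cost or give: the 4-chlorophenyl member's reaction forwards together with the 4-methoxyphenyl member's backwards.

Between B3LYP-D3(BJ)/def2-SVP and ωB97M-V/def2-TZVP the shifts in reaction energy are -0.6 kcal/mol for the 4-methoxyphenyl member, -0.4 kcal/mol for the 4-chlorophenyl member; with its sign, the difference is -1.8 kcal/mol before and -1.6 kcal/mol after the change, 0.2 kcal/mol apart.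

From 95 reactions of this class 130 pairs were formed and counted: the median shift of a reaction energy is 0.3 kcal/mol in size, the median change of a difference 0.3 kcal/mol; eight in ten differences change by 0.6 kcal/mol or less; ranking is possible at B3LYP-D3(BJ)/def2-SVP for 86 pairs: at ωB97M-V/def2-TZVP the ranking comes out the same in 79, opposite in none, too close to call in 7; this pair was itself counted for the class.

In the case of one more pair from this class, the difference at B3LYP-D3(BJ)/def2-SVP is kept as the estimate at ωB97M-V/def2-TZVP, with 0.6 kcal/mol either way covering eight cases out of ten; the lower member stays the lower in 79 of 86 pairs that can be ranked; for a single reaction energy the median shift, 0.3 kcal/mol, is not above the 0.3 kcal/mol by which a difference changes; what is measured is the change of level, not the error of either level.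

This pair: a change of 0.2 kcal/mol in the difference, within the 0.6 kcal/mol that covers eight pairs in ten; the ranking is the same both times: the 4-chlorophenyl member lies lower at B3LYP-D3(BJ)/def2-SVP and at ωB97M-V/def2-TZVP.

How often such an estimate holds was counted on some computed cases of the class; for further cases it may hold less often.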